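Notes for later me, on one blind forecast. The forecaster's first thought came from the structures alone. Here they are: `s1c(Nc2cccc(c2)C)nc(c1[CH:6]=[O:4])-c1ccncc1.C/[CH:11]=[CH:2]\[N:10]1[C@H]([C:5](=O)[OH:8])CCC1>>O=[C:5]([C@H]1/[N+:10](=[CH:2]/[C@@H:11]([C@H:6]([OH:4])c2sc(nc2-c2ccncc2)Nc2cc(ccc2)C)C)CCC1)[O-:8]`.

As drawn, the step is an addition of a proline enamine to an aldehyde.

Reading the drawing: the substrate carries its aldehyde group, C6 and O4, on a five-membered ring holding sulfur and nitrogen. That ring also bears a pyridyl group and an amino group with a methylphenyl ring on it. The propanal proline enamine has its double bond between C11 and C2, with C2 on the ring nitrogen N10 and a methyl group on C11. The carboxylic acid group, C5 with O8 and H8, stands on the ring carbon next to N10. Comparing the two sides, C6-C11 forms, O4-H8 forms and H8-O8 breaks. C2-C11 becomes single, N10-C2 becomes a double bond and C6-O4 falls to a single bond. The product has a positive N10 and a negative O8.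

The forecaster pictured one concerted event. It reasoned that C11 should attack C6 while the acid group delivered H8 to O4. The forecaster expected a fairly early to middling C6-C11 distance. It reasoned that charge separation would require substantial bond formation before the proton moved. The forecaster thought that alkoxide character on O4 would build quickly and pull H8 across. It expected H8-O8 to be clearly stretched with H8 short of the midpoint. The forecaster assumed that the acid would be bound beforehand to O4 or to a basic nitrogen of the substrate. It reasoned that reorganising this binding would cost energy and expected that cost to appear in the barrier.

Now the calculation.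

Energies and structures were obtained with the neural network potential OrbMol v2.

The measure is gas-phase electronic energy, from the complex of the two partners, save where noted.

The step comes out with an 18.8 kcal/mol barrier. The blind guess of 13.0 kcal/mol for the barrier was 5.8 kcal/mol too low. For the overall step, the computation finds a reaction energy of 7.2 kcal/mol, between the two end minima. The path started from one initial conformer.

Next, the geometry. The forming bond shows C6-C11 at 2.08 Å at the saddle; the forecast of 2.05 Å for C6-C11 lay 0.03 Å too short. Beside it stands C6-C11 measuring 1.58 Å at the path's product end.

GFN2-xTB provided the bond orders, of Wiberg's kind. The carbon framework shows a bond order of 0.36 for C6-C11 at the saddle point, a bond order of 1.39 for C2-C11 and a bond order of 1.41 for N10-C2. The carbon-oxygen bonds show a bond order of 1.32 for C6-O4 and a bond order of 1.34 for O8-C5. The proton's two bonds show a bond order of 0.51 for O4-H8 and a bond order of 0.31 for H8-O8.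

The new bond to the proton shows O4-H8 of length 1.13 Å at the saddle beside O4-H8 at 0.99 Å at the end of the path. The acid group has H8-O8 measuring 0.98 Å at the path's reactant end. That bond then shows H8-O8 at 1.28 Å at the saddle; the guess of 1.15 Å for H8-O8 ended up 0.13 Å too short. H8 is already nearer O4 than O8 at the saddle, so the guess that it would be short of the midpoint did not hold. The potential was built to copy ωB97M-V in def2-TZVPD. To agree with DFT on like steps, the energy of the saddle point was lowered by three tenths of a kcal/mol.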